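At the reactant end of the path stand two molecules, `FC(F)[C:6](C(F)F)=[O+:8][O-:4]` and `COC(=O)CC[OH:9]`. The step as drawn is `FC(F)[C:6](C(F)F)=[O+:8][O-:4].COC(=O)CC[OH:9]>>COC(=O)CC[O:9][C:6](C(F)F)(C(F)F)[O:8][OH:4]`. The step drawn here, read from left to right, is an addition of the O-H bond of a single water or alcohol molecule across a carbonyl oxide, computed in the gas phase.

In the first molecule, C6 carries two difluoromethyl groups and a double bond to O8. O8 bears a formal positive charge and a single bond to O4, and O4 bears a formal negative charge. In the second molecule, O9 carries H9 and stands at the end of a chain of two methylene groups, whose other end joins the ester group. The drawn product holds no formal charges: C6 has four single bonds, to O9, to O8 and to the two difluoromethyl groups, and the former H9 is bonded to O4. C6 thus passes from three bonded neighbours to four. The ester group and the two difluoromethyl groups are drawn alike on both sides of the arrow.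

Two bonds form and one breaks: C6-O9 forms, O4-H9 forms and O9-H9 breaks. C6-O8 drops to a single bond.

Energy and bond order follow the atoms along the path. What follows is electronic energy at B3LYP-D3(BJ)/def2-SVP in the gas phase, with each barrier counted from the complex of the two partners, wherever nothing else is named. The bond orders are of Wiberg's kind, in the IAO basis.

The distances to look at are C6-O9, O4-H9 and O9-H9. In the calculation, 1% of the way along the stretch of the path in which the bonds change, the electronic energy at B3LYP-D3(BJ)/def2-SVP in the gas phase lies 2.3 kcal/mol above the complex of the two partners; C6-O9 measures 2.36 Å (bond order 0.11), O4-H9 measures 1.86 Å (0.09), O9-H9 measures 0.98 Å (0.78).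

Where does the transition state lie? 37% of the stretch of the path in which the bonds change lies before the transition state.

How high does the transition state stand? The calculation gives a barrier of 4.0 kcal/mol at B3LYP-D3(BJ)/def2-SVP in the gas phase, in electronic energy, above the complex of the two partners. Beside it stands a barrier of 3.0 kcal/mol at ωB97M-V/def2-TZVP//B3LYP-D3(BJ)/def2-SVP in the gas phase, in electronic energy, above the complex of the two partners.

How far have the bond changes come at the transition state? Judged by how far the bond changes have come at the transition state, 24% on average (under 40% early, over 60% late), the transition state is early; the per cent of the stretch says where it lies on the way, which is another measure.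

H9 passes from O9 to O4 in this step. At the transition state, O4-H9 and O9-H9 are about equally far along. The path runs in one stage.

The same three bonds, C6-O9, O4-H9 and O9-H9, are the ones to read again. Along the computed path, 99% of the way along the stretch of the path in which the bonds change, the electronic energy at B3LYP-D3(BJ)/def2-SVP in the gas phase lies 30.8 kcal/mol below the complex of the two partners; C6-O9 measures 1.44 Å (bond order 0.94), O4-H9 measures 0.98 Å (0.79), O9-H9 measures 1.81 Å (0.07). At 99% of that stretch the path is not yet at its end: the energy there lies 10.9 kcal/mol above the minimum at the product end of the path. The step carries a reaction energy of -41.7 kcal/mol at B3LYP-D3(BJ)/def2-SVP in the gas phase, in electronic energy, between the minima at the two ends of the path.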